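In the formate ester `CCC[C@H:3]([CH3:2])[O:6][CH:9]=[O:7]`, C3 carries a propyl chain, one hydrogen and the methyl carbon C2, and O6 links C3 to the formyl carbon C9, which holds one hydrogen and the carbonyl oxygen O7. The other side of the step has two molecules, the alkene pentene `CCC[CH:3]=[CH2:2]` and formic acid `[O:6]=[CH:9][OH:7]`. The step drawn here, read from left to right, is an ester pyrolysis (syn elimination of an acid from a carboxylic or carbonic ester). H2 passes from the methyl carbon C2 to the carbonyl oxygen O7: H2-C2 breaks and H2-O7 forms. C3-O6 breaks, and this cut separates the carbon chain from the acid. C2-C3 rises to a double bond, with C2 as the methylene end of pentene. O6-C9 rises to a double bond and C9-O7 drops to a single bond, which makes O6 the carbonyl oxygen of formic acid and O7 its hydroxyl oxygen. C3 is a stereocentre in the ester as drawn, and in pentene it is an alkene carbon bearing the propyl chain. By reaction energy is meant the difference between the separate, relaxed molecules of the two sides; one set of geometries, optimised at B3LYP-D3(BJ)/def2-SVP, serves both levels; electronic energies in the gas phase are used throughout. The reaction energy of this step is 19.6 kcal/mol at B3LYP/def2-SVP, 24.0 kcal/mol at B3LYP-D3(BJ)/def2-SVP: a shift of +4.4 kcal/mol. For this class (220 counted steps), shifts run from +3.9 kcal/mol to +6.5 kcal/mol in eight cases of ten, with a median of +4.8 kcal/mol; this step is among those counted and lies inside that span. Given a further step of the class, the reaction energy at B3LYP-D3(BJ)/def2-SVP is estimated as the one at B3LYP/def2-SVP plus 4.8 kcal/mol, allowing 1.7 kcal/mol (how far that span reaches from its median); such a margin covers the move from one level to the other and says nothing of the error left at the second. Worked on this step, 19.6 kcal/mol plus 4.8 kcal/mol makes 24.4 kcal/mol, against 24.0 kcal/mol at B3LYP-D3(BJ)/def2-SVP; the two values lie 0.4 kcal/mol apart, inside the margin.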